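`COC(=O)[C:3](C(C)=O)=[N+:8]=[N-:7].c1cc(C[C:2]#[CH:9])co1`

The diazo carbon C3 carries no hydrogen. Two carbonyl groups are bonded directly to it: a methyl ester and an acetyl group. C3 is also bonded to N8, the inner nitrogen of the diazo unit, and N8 is bonded to the terminal nitrogen N7. As drawn, N8 bears a formal positive charge and N7 a formal negative charge. The other reactant is a terminal alkyne. Its end carbon C9 bears one hydrogen, and its inner carbon C2 bears a methylene group. That methylene group links the triple bond to a furan ring, at a ring carbon that is not bonded to the ring oxygen.

The reaction as drawn is `COC(=O)[C:3](C(C)=O)=[N+:8]=[N-:7].c1cc(C[C:2]#[CH:9])co1>>COC(=O)[C@:3]1(C(C)=O)[N:8]=[N:7][CH:9]=[C:2]1Cc1ccoc1`.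

The step drawn here, read from left to right, is a 1,3-dipolar cycloaddition of a diazo compound to an alkyne.

Reading the two sides against each other, two bonds form: C3-C2 and N7-C9. Of the two alkyne carbons, C2, the one with the methylene group, is bonded to C3 in the product, and C9 is bonded to N7. The new ring runs C3, N8, N7, C9, C2 and back to C3, so the product holds a five-membered ring. C3-N8 drops to a single bond. C2-C9 is drawn triple on the left and double on the right. The formal charges on N8 and N7 are gone in the product. C3 keeps its ester and acetyl groups, C9 keeps its hydrogen, and the methylene group and furan ring stay on C2 as they were drawn.

For the numbers that come next, unless something else is named, an energy here is an electronic energy at B3LYP-D3(BJ)/def2-SVP in the gas phase and a barrier is counted from the complex of the two partners. The bond orders are of Wiberg's kind, in the IAO basis.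

The two distances to watch are C3-C2 and N7-C9. The point at 24% of the stretch of the path in which the bonds change has an electronic energy at B3LYP-D3(BJ)/def2-SVP in the gas phase of 22.5 kcal/mol above the complex of the two partners, with 2.43 Å for C3-C2 (bond order 0.15), 2.21 Å for N7-C9 (0.23).

Where does the transition state lie? The transition state lies at 36% of the stretch of the path in which the bonds change.

How high does it stand? The climb to it comes out as a 24.4 kcal/mol barrier in electronic energy above the complex of the two partners at B3LYP-D3(BJ)/def2-SVP in the gas phase. Beside it stands a 28.2 kcal/mol barrier in electronic energy above the complex of the two partners at ωB97M-V/def2-TZVP//B3LYP-D3(BJ)/def2-SVP in the gas phase.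

How far have the two forming bonds come at the transition state? The two forming bonds have made 30% of their change in bond order at the transition state, on average: by that measure (under 40% early, over 60% late) it is early; where it lies on the way, in per cent of the stretch, is another measure.

Along the path the bonds change in one stage.

The next place to look is again at C3-C2 and N7-C9. The point at 95% of the stretch of the path in which the bonds change has an electronic energy at B3LYP-D3(BJ)/def2-SVP in the gas phase of 22.1 kcal/mol below the complex of the two partners, with 1.64 Å for C3-C2 (bond order 0.90), 1.49 Å for N7-C9 (1.06).

From the point at 95% of that stretch the energy has 12.1 kcal/mol yet to fall to the minimum at the product end of the path. The step has a reaction energy of -34.2 kcal/mol in electronic energy between the minima at the two ends of the path at B3LYP-D3(BJ)/def2-SVP in the gas phase.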